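The forecaster had before it only the two drawn molecules, the bonds that change, the level and the medium; no energy, length or bond order of the calculation was at hand. The reaction reads `Br[c:8]1[cH:3][cH:1]o[cH:9]1.O=C[CH:5]=[CH2:2]>>O=C[C@H:5]1[C@@H:9]2O[C@@H:1]([CH:3]=[C:8]2Br)[CH2:2]1`. As drawn, a five-membered ring with one oxygen atom and one bromine atom meets an alkene that bears an aldehyde group, and partner A is `Br[c:8]1[cH:3][cH:1]o[cH:9]1`, which bears C1, C3, C8 and C9, and partner B is `[CH2:2]=[CH:5]C=O`, which bears C2 and C5. C1 and C9 are the two ring carbons next to the ring oxygen, and the bromine stands on C8, the neighbour of C9. C2 is the methylene end of the alkene, and C5 carries the aldehyde group. The bonds C1-C2 and C9-C5 form, and the product is a bicyclic ether with an oxygen bridge.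

From these structures the forecaster reasoned that both bonds would close in a single transition state, though unevenly. The forecaster argued that the aldehyde group should draw electron density out of the alkene and leave C2 as the poorer site, so that C1-C2 would be the more advanced bond. It reasoned that the bromine on C8 would pull density from the C9 end of the ring, so that C9-C5 should stay long at the saddle point. On the energy, the forecaster thought that part of the cost would be the loss of delocalization in the ring. The forecaster assumed that the bromine would weaken the ring's donor ability and should push the barrier up somewhat. On the position, the forecaster judged that the ring would already be bent out of its plane while the second bond would still be unmade, and it reasoned that the transition state should therefore be central.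

Geometry comes before energy. In the optimised saddle point the reacting atoms form a ring of six atoms, the approach is endo, with the aldehyde carbonyl group s-cis to the C2-C5 double bond, and the geometry shows C1-C2 at 1.87 Å at the transition state. Concerning this contact, the forecast of 2.15 Å for C1-C2 is 0.28 Å longer than the calculated value. The other new bond appears with C9-C5 at 2.58 Å. The forecast of 2.60 Å for C9-C5 is 0.02 Å longer than the calculated value and counts as a hit.

How far the bonds have come is a matter of bond orders, and by bond order is meant the Wiberg bond order in the IAO basis, by charge the IAO charge, at B3LYP-D3(BJ)/def2-SVP. On that scale C1-C2 stands at 59% of its change in bond order at the transition state, while C9-C5 stands at 24% of its change in bond order. Averaged, the two forming bonds have made 42% of their change in bond order on average. As to where the saddle point lies on the path, the blind forecast that the transition state would be central holds: the transition state is central.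

The height of the saddle point needs a convention: unless something else is named, an energy here is an electronic energy at ωB97X-D/def2-TZVP on geometries from B3LYP-D3(BJ)/def2-SVP in the gas phase, and a barrier is counted from the separated molecules. The calculation finds a barrier of 19.2 kcal/mol in electronic energy above the separated molecules at ωB97X-D/def2-TZVP//B3LYP-D3(BJ)/def2-SVP in the gas phase. For the energy, the blind forecast of 20.5 kcal/mol for the barrier in electronic energy above the separated molecules at ωB97X-D/def2-TZVP//B3LYP-D3(BJ)/def2-SVP in the gas phase lies 1.3 kcal/mol over the calculated value and counts as a hit.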